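Bonds to make in `CC(=O)[C:7]#[N+:1][N-:6]C.C1CC[C:9](=[O:3])C1>>CC(=O)[C:7]1=[N:1][N:6](C)[C:9]2(CCCC2)[O:3]1`: C7-O3 and N6-C9. Strictly, nothing has to break as drawn. O3-C9 drops to a single bond, and C7-N1 is drawn triple on the left and double on the right. In `C[N-:6][N+:1]#[C:7]C(C)=O`, N1 carries the plus charge and N6 the minus charge, with C7 on the other side of N1. In `[O:3]=[C:9]1CCCC1`, C9 is the ring carbon that carries O3. Joining O3 to C7 and C9 to N6 closes a ring of five atoms in `CC(=O)[C:7]1=[N:1][N:6](C)[C:9]2(CCCC2)[O:3]1`: C7, N1, N6, C9 and O3. As drawn, from left to right, this step is a 1,3-dipolar cycloaddition of a nitrile imine to a carbonyl group.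

Geometry note: the saddle point, where the reacting atoms form a ring of five atoms, and the minima on both sides were optimised at B3LYP-D3(BJ)/def2-SVP in the gas phase. Every other level here is a single point on those structures. Open questions for later me: how far does each level sit from the geometry's own, how high is the barrier at each one, and what does each give for the reaction energy?

What follows is electronic energy at B3LYP-D3(BJ)/def2-SVP in the gas phase, with each barrier counted from the separated molecules, wherever nothing else is named. Shifts come before barriers, starting with the two levels that change the basis set. With B3LYP-D3(BJ)/def2-SVP as the reference, B3LYP-D3(BJ)/6-31G(d)//B3LYP-D3(BJ)/def2-SVP moves the barrier, counted from the separated molecules, by no more than 0.2 kcal/mol, in electronic energy in the gas phase: the two values count as about the same. Then the second change of basis set: with B3LYP-D3(BJ)/def2-SVP as the reference, B3LYP-D3(BJ)/def2-TZVP//B3LYP-D3(BJ)/def2-SVP gives a barrier, counted from the separated molecules, that is 5.2 kcal/mol higher, in electronic energy in the gas phase. Next come the two levels that keep the basis set of the geometry's level. With B3LYP-D3(BJ)/def2-SVP as the reference, B3LYP/def2-SVP//B3LYP-D3(BJ)/def2-SVP gives a barrier, counted from the separated molecules, that is 7.8 kcal/mol higher, in electronic energy in the gas phase. The last one to note: with B3LYP-D3(BJ)/def2-SVP as the reference, PBE0-D3(BJ)/def2-SVP//B3LYP-D3(BJ)/def2-SVP moves the barrier, counted from the separated molecules, by no more than 0.1 kcal/mol, in electronic energy in the gas phase: the two values count as about the same.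

Now the barriers, in the same order. The reference for all of this is a barrier of 2.7 kcal/mol at B3LYP-D3(BJ)/def2-SVP in the gas phase, in electronic energy, above the separated molecules. The two basis-set single points give a barrier of 2.9 kcal/mol at B3LYP-D3(BJ)/6-31G(d)//B3LYP-D3(BJ)/def2-SVP in the gas phase, in electronic energy, above the separated molecules and a barrier of 7.9 kcal/mol at B3LYP-D3(BJ)/def2-TZVP//B3LYP-D3(BJ)/def2-SVP in the gas phase, in electronic energy, above the separated molecules. The remaining pair of single points gives a barrier of 10.5 kcal/mol at B3LYP/def2-SVP//B3LYP-D3(BJ)/def2-SVP in the gas phase, in electronic energy, above the separated molecules and a barrier of 2.8 kcal/mol at PBE0-D3(BJ)/def2-SVP//B3LYP-D3(BJ)/def2-SVP in the gas phase, in electronic energy, above the separated molecules.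

Then the step as a whole, from the separate molecules to `CC(=O)C1=NN(C)C2(CCCC2)O1`. The calculation gives a -48.2 kcal/mol reaction energy at B3LYP-D3(BJ)/def2-SVP in the gas phase, in electronic energy, between the separate, relaxed molecules of the two sides. The basis-set pair has a -48.1 kcal/mol reaction energy at B3LYP-D3(BJ)/6-31G(d)//B3LYP-D3(BJ)/def2-SVP in the gas phase, in electronic energy, between the separate, relaxed molecules of the two sides and a -40.9 kcal/mol reaction energy at B3LYP-D3(BJ)/def2-TZVP//B3LYP-D3(BJ)/def2-SVP in the gas phase, in electronic energy, between the separate, relaxed molecules of the two sides. The remaining pair has a -40.4 kcal/mol reaction energy at B3LYP/def2-SVP//B3LYP-D3(BJ)/def2-SVP in the gas phase, in electronic energy, between the separate, relaxed molecules of the two sides and a -56.0 kcal/mol reaction energy at PBE0-D3(BJ)/def2-SVP//B3LYP-D3(BJ)/def2-SVP in the gas phase, in electronic energy, between the separate, relaxed molecules of the two sides. Outside that comparison, for steps of this kind the more reliable ωB97M-V/def2-TZVP puts the reaction energy about 13 kcal/mol lower than B3LYP-D3(BJ)/def2-TZVP does, which would make it about -54 kcal/mol for this step. ωB97M-V/def2-TZVP also gives this step a barrier of 7.5 kcal/mol, though there it is not clearly the better level.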